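A: The forecaster had the structures, the bonds that change, the level and the medium, and it saw no number of the calculation. The drawn step is `O=[c:7]1[o:6][c:5](-c2ccc(-c3ccc(F)cc3)o2)[n:4][s:2]1>>O=[C:7]=[O:6].Fc1ccc(-c2ccc([C:5]#[N+:4][S-:2])o2)cc1`.

B: What stands in that drawing?

A: On the left is a five-membered ring of S2, N4, C5, O6 and C7. C7 bears a carbonyl oxygen outside the ring, and C5 bears a furan that carries a fluorophenyl ring. On the right stand carbon dioxide and a chain of C5, N4 and S2, with a triple bond between C5 and N4, a positive charge on N4 and a negative charge on S2. Two bonds break, C5-O6 and S2-C7.

A: As drawn, from left to right, this step is a loss of carbon dioxide from a 1,3,4-oxathiazol-2-one to a nitrile sulfide.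

B: What did the forecaster make of the carbon-oxygen bond?

A: The forecaster reasoned that C5-O6 would part readily, because the nitrogen on C5 could turn its double bond into a triple bond as the oxygen left. It expected the furan on C5 to conjugate with the forming nitrile sulfide and to stabilize that end. The forecaster concluded that C5-O6 would be strongly stretched at the transition state.

B: And the bond at sulfur?

A: The forecaster reasoned that sulfur would hold on to C7 until the carbon dioxide unit had nearly straightened, and that S2-C7 would stretch less completely.

B: Where on the path did it place the saddle point, and how high?

A: The forecaster judged that both bonds would be partly broken and both fragments unfinished at the transition state, and that the transition state would be central. The forecaster reasoned that this ring would need sustained heating to fall apart. It judged that the aryl-furan substituent would lower the barrier slightly.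

B: Now the calculation. What are the computed lengths at C5?

A: The optimised structures give a C5-O6 distance of 1.37 Å at the reactant end of the path and a C5-O6 distance of 2.03 Å at the transition state. The forecast of 1.98 Å for C5-O6 was 0.05 Å too short, which counts as a hit.

B: And at sulfur?

A: On this side the computed path holds an S2-C7 distance of 1.79 Å at the reactant end of the path and an S2-C7 distance of 2.18 Å at the transition state. The forecast of 2.28 Å for S2-C7 was 0.10 Å too long, which counts as a hit.

B: How far have the two bonds come?

A: The bond orders are of Wiberg's kind, in the IAO basis and the charges are IAO charges, at B3LYP-D3(BJ)/def2-SVP. The saddle point carries a C5-O6 bond order of 0.28 at the transition state and an S2-C7 bond order of 0.54. C5-O6 has covered 73% of the way to its product bond order, and S2-C7 has covered 49% of the way to its product bond order. On average the two breaking bonds stand at 61% of their change in bond order. The blind forecast that the transition state would be central does not hold: the transition state is late.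

B: What about the bonds that the right side redraws?

A: The same structure has a C5-N4 bond order of 2.18 at the transition state and a C7-O6 bond order of 1.54.

B: And the motion across the saddle?

A: The structure has a single imaginary frequency of 430i cm-1. Of the stretching of the two breaking bonds in the imaginary mode, C5-O6 makes up 62%. The path runs in one stage, and along the path S2-C7 lags behind C5-O6.

B: What do the charges show at sulfur and at the ring oxygen?

A: Along the path we meet S2 with a charge of 0.35 e at the reactant end of the path and S2 with a charge of 0.12 e at the transition state. On the oxygen side stand O6 with a charge of -0.30 e at the reactant end of the path and O6 with a charge of -0.43 e at the transition state.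

B: How high is the climb?

A: Barriers are counted from the minimum at the reactant end of the path; unless something else is named they are given in enthalpy, in the gas phase, at ωB97M-V/def2-TZVP//B3LYP-D3(BJ)/def2-SVP. For this step the calculation gives a 17.5 kcal/mol reaction energy in enthalpy between the minima at the two ends of the path at ωB97M-V/def2-TZVP//B3LYP-D3(BJ)/def2-SVP in the gas phase. The transition state stands at a barrier in enthalpy above the minimum at the reactant end of the path at ωB97M-V/def2-TZVP//B3LYP-D3(BJ)/def2-SVP in the gas phase that comes to 41.2 kcal/mol. The blind forecast of 32.0 kcal/mol for the barrier in enthalpy above the minimum at the reactant end of the path at ωB97M-V/def2-TZVP//B3LYP-D3(BJ)/def2-SVP in the gas phase was 9.2 kcal/mol too low.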